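Notes to self on one cycloaddition, `CO[C:7]1=[CH:8][CH:4]=[CH:3]C1.O=C/[CH:9]=[CH:5]/Cl>>CO[C@@:7]12C[C@@H:3]([CH:4]=[CH:8]1)[C@H:5](Cl)[C@H:9]2C=O`. Start with what sits where. The diene `CO[C:7]1=[CH:8][CH:4]=[CH:3]C1` is a five-membered ring, and its diene carbons run C7, C8, C4, C3. C7 carries the methoxy group; C3 carries only hydrogen and is joined to the ring methylene. In the other partner, `O=C/[CH:9]=[CH:5]/Cl`, C9 bears the aldehyde group and C5 bears chlorine. Two bonds form: C7-C9 closes, and C3-C5 closes. C8-C4 rises to a double bond. C7-C8 drops to a single bond, C4-C3 drops to a single bond, and C9-C5 drops to a single bond. The reacting atoms make a ring of six atoms at the saddle point, which is endo, with the aldehyde's carbonyl group s-cis to the reacting C9-C5 double bond.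

Before any number, the blind view from the structures. The forecaster reasoned that a cyclic diene is already locked in its reactive shape and should pay no conformational price. It reasoned that the methoxy group would push electron density into the diene and that the aldehyde group would pull it out of the other partner. The forecaster thought that chlorine and the fully substituted methoxy carbon would take back part of that help. For the reaction energy, the forecaster argued that trading two pi bonds for two sigma bonds should release a lot of energy, and it thought that losing the conjugation of the methoxy and aldehyde groups would trim the release.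

Convention for everything below: unless something else is named, an energy here is an electronic energy at ωB97M-V/def2-TZVP on geometries from B3LYP-D3(BJ)/def2-SVP in the gas phase, and a barrier is counted from the separated molecules. At the saddle point the calculation finds a barrier in electronic energy above the separated molecules at ωB97M-V/def2-TZVP//B3LYP-D3(BJ)/def2-SVP in the gas phase that comes to 9.8 kcal/mol. On the height: the blind forecast of 12.0 kcal/mol for the barrier in electronic energy above the separated molecules at ωB97M-V/def2-TZVP//B3LYP-D3(BJ)/def2-SVP in the gas phase came out 2.2 kcal/mol too high. Across the whole step there is a -28.1 kcal/mol reaction energy in electronic energy between the separate, relaxed molecules of the two sides at ωB97M-V/def2-TZVP//B3LYP-D3(BJ)/def2-SVP in the gas phase. The blind forecast of -29.0 kcal/mol for the reaction energy in electronic energy between the separate, relaxed molecules of the two sides at ωB97M-V/def2-TZVP//B3LYP-D3(BJ)/def2-SVP in the gas phase came out 0.9 kcal/mol too low, which counts as a hit.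

Now the same saddle point in other kinds of energy. With vibrations at their lowest level included, going from electronic energy to electronic energy with zero-point energy at B3LYP-D3(BJ)/def2-SVP in the gas phase raises the barrier, counted from the separated molecules, by 1.8 kcal/mol. The enthalpy of activation is the difference in enthalpy, meaning electronic energy plus zero-point and thermal terms, between the saddle point and the starting molecules. For this system I get a barrier in enthalpy above the separated molecules at ωB97M-V/def2-TZVP//B3LYP-D3(BJ)/def2-SVP in the gas phase that comes to 10.9 kcal/mol. The next kind is a barrier in free energy (harmonic, 1 atm) above the separated molecules at ωB97M-V/def2-TZVP//B3LYP-D3(BJ)/def2-SVP in the gas phase that comes to 25.1 kcal/mol. Treating the low modes differently gives a barrier in free energy (low modes after Grimme, 1 atm) above the separated molecules at ωB97M-V/def2-TZVP//B3LYP-D3(BJ)/def2-SVP in the gas phase that comes to 25.6 kcal/mol. Changing the standard state leaves a barrier in free energy (low modes after Grimme, 1 M) above the separated molecules at ωB97M-V/def2-TZVP//B3LYP-D3(BJ)/def2-SVP in the gas phase that comes to 23.7 kcal/mol.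

Finally, other levels on unchanged geometries: on the geometries optimised at B3LYP-D3(BJ)/def2-SVP, the saddle point's and those of the minima on both sides, the barrier in electronic energy above the separated molecules in the gas phase comes to 3.0 kcal/mol at B3LYP-D3(BJ)/def2-SVP, 2.7 kcal/mol at B3LYP-D3(BJ)/6-31G(d), 6.8 kcal/mol at M06-2X/6-311+G(d,p), 5.0 kcal/mol at PBE0-D3(BJ)/def2-TZVP and 9.8 kcal/mol at ωB97M-V/def2-TZVP. Against the geometry's own level, going from B3LYP-D3(BJ)/def2-SVP to M06-2X/6-311+G(d,p)//B3LYP-D3(BJ)/def2-SVP, in electronic energy in the gas phase, raises the barrier, counted from the separated molecules, by 3.8 kcal/mol. Likewise, going from B3LYP-D3(BJ)/def2-SVP to PBE0-D3(BJ)/def2-TZVP//B3LYP-D3(BJ)/def2-SVP, in electronic energy in the gas phase, raises the barrier, counted from the separated molecules, by 1.9 kcal/mol. And for the other small basis, going from B3LYP-D3(BJ)/def2-SVP to B3LYP-D3(BJ)/6-31G(d)//B3LYP-D3(BJ)/def2-SVP, in electronic energy in the gas phase, moves the barrier, counted from the separated molecules, by 0.3 kcal/mol, which counts as about the same.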